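The bonds to be made in `CC[C:2]#[N+:4][N-:5]C.CC[C:3](C)=[CH2:9]>>CC[C:2]1=[N:4][N:5](C)[C@:3](C)(CC)[CH2:9]1` are C2-C9 and N5-C3. Nothing is drawn as breaking outright, but C9-C3 drops to a single bond, and C2-N4, drawn triple on the left, is drawn double on the right. The ring in the product has five atoms: C2, N4, N5, C3 and C9. C2 keeps its ethyl group, N5 its methyl group, and C3 carries a methyl and an ethyl group. The step drawn here, read from left to right, is a 1,3-dipolar cycloaddition of a nitrile imine to an alkene.

I want one number for this step, yet one saddle point gives several, all correct. How high is the climb? Which kind of energy is being quoted? And from which starting point is it counted?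

To fix terms, the level here is ωB97M-V/def2-TZVP//B3LYP-D3(BJ)/def2-SVP in the gas phase and the kind of energy electronic energy, save where another is named; a barrier is measured from the separated molecules. The climb to the saddle point comes to a 6.9 kcal/mol barrier above the separated molecules, in electronic energy at ωB97M-V/def2-TZVP//B3LYP-D3(BJ)/def2-SVP in the gas phase.

Now the corrections, one at a time. Zero-point energy is the vibrational energy a molecule holds even at absolute zero. Including it, the figure becomes a 7.7 kcal/mol barrier above the separated molecules, in electronic energy with zero-point energy at ωB97M-V/def2-TZVP//B3LYP-D3(BJ)/def2-SVP in the gas phase. Enthalpy comes next, with a 7.3 kcal/mol barrier above the separated molecules, in enthalpy at ωB97M-V/def2-TZVP//B3LYP-D3(BJ)/def2-SVP in the gas phase. Then I turn to free energy, and the calculation has a 20.2 kcal/mol barrier above the separated molecules, in free energy (harmonic, 1 atm) at ωB97M-V/def2-TZVP//B3LYP-D3(BJ)/def2-SVP in the gas phase. Handling the low modes another way brings a 20.8 kcal/mol barrier above the separated molecules, in free energy (low modes after Grimme, 1 atm) at ωB97M-V/def2-TZVP//B3LYP-D3(BJ)/def2-SVP in the gas phase. The standard state is the last switch, with an 18.3 kcal/mol barrier above the separated molecules, in free energy (harmonic, 1 M) at ωB97M-V/def2-TZVP//B3LYP-D3(BJ)/def2-SVP in the gas phase and an 18.9 kcal/mol barrier above the separated molecules, in free energy (low modes after Grimme, 1 M) at ωB97M-V/def2-TZVP//B3LYP-D3(BJ)/def2-SVP in the gas phase as the two figures.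

So far every climb starts from the two molecules apart. The same saddle point also has a 12.3 kcal/mol barrier above the complex of the two partners, in electronic energy at ωB97M-V/def2-TZVP//B3LYP-D3(BJ)/def2-SVP in the gas phase. The free-energy counterpart is a 13.4 kcal/mol barrier above the complex of the two partners, in free energy (low modes after Grimme, 1 atm) at ωB97M-V/def2-TZVP//B3LYP-D3(BJ)/def2-SVP in the gas phase.

How far apart do the two zeros lie? Counted from the complex of the two partners the barrier in electronic energy at B3LYP-D3(BJ)/def2-SVP in the gas phase is 7.3 kcal/mol higher than counted from the separated molecules. One caution: in a basis of this size each partner borrows the other's basis functions once the two are close, which lowers the complex and the transition state by a few kcal/mol against the separated molecules (basis-set superposition).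

Where does the step lead, once the ring `CCC1=NN(C)[C@](C)(CC)C1` is closed? The path has a reaction energy of -56.8 kcal/mol between the minima at the two ends of the path, in electronic energy at B3LYP-D3(BJ)/def2-SVP in the gas phase. The path also has a reaction energy of -64.5 kcal/mol between the minima at the two ends of the path, in electronic energy at ωB97M-V/def2-TZVP//B3LYP-D3(BJ)/def2-SVP in the gas phase.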